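Start with what you can read off the drawing, the groups on and next to the reacting atoms: `CC[C:1]1=[CH:3][CH2:2][C:9](=O)[O:4][C@@H:7]1c1ccccc1>>CC/[C:1]([CH:3]=[CH2:2])=[CH:7]\c1ccccc1.O=[C:9]=[O:4]`. The step drawn here, read from left to right, is a retro-hetero-Diels-Alder loss of carbon dioxide from a 3,6-dihydro-2-pyranone to a diene.

What is the reactant, then? It is a six-membered ring of five carbons and one oxygen; going round it, you meet C1, C3, C2, C9, O4 and C7, and C7 is bonded back to C1. Which groups sit on those atoms? C1 carries an ethyl group and is joined by the ring double bond to C3, which bears one hydrogen. C2 is a ring methylene between C3 and the carbonyl carbon C9. C9 holds its carbonyl oxygen and is bonded to the ring oxygen O4, and these atoms make up a cyclic ester. O4 is also bonded to C7, which bears one hydrogen and a phenyl group and is a stereocentre as drawn.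

Which bonds change? Two bonds break: C2-C9 and C7-O4. These cuts free C9 with both of its oxygens as carbon dioxide, and O4-C9 rises to a double bond. What happens in the four-carbon chain left behind? C2-C3 rises to a double bond, C3-C1 drops to a single bond, and C1-C7 rises to a double bond. The new diene therefore ends in a methylene at C2, C1 bears the ethyl group, C7 bears its hydrogen and phenyl group, and the ethyl and phenyl groups stand cis across C1-C7 as drawn.

Geometries from B3LYP-D3(BJ)/def2-SVP; on them electronic energies in the gas phase, barriers from the reactant at its lowest located minimum. The barrier of this step: 35.2 kcal/mol at B3LYP-D3(BJ)/def2-SVP; 31.4 kcal/mol at B3LYP-D3(BJ)/def2-TZVP; the move, -3.8 kcal/mol. In its class, 476 steps computed alike, the same change comes to -2.9 kcal/mol in the median and to between -3.5 kcal/mol and -2.3 kcal/mol in eight of ten: this step lies under the lower end of that span. What to allow for on a next step of this class computed alike: 0.6 kcal/mol around the barrier at B3LYP-D3(BJ)/def2-SVP with the class's median added, as in eight of ten or more of these steps. Held against this step: the sum, 32.3 kcal/mol, lies 0.9 kcal/mol from the barrier at B3LYP-D3(BJ)/def2-TZVP, 31.4 kcal/mol: outside the allowance. With the geometries unchanged, a better level, ωB97M-V/def2-TZVP, gives this step a barrier of 42.2 kcal/mol.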